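`C[CH:6](C)[C@@H:3](C=O)[O:1][CH:2]=[O:4]>>C[C:6](C)=[CH:3]C=O.[O:1]=[CH:2][OH:4]`

`C[CH:6](C)[C@@H:3](c1ccccc1)[O:1][CH:2]=[O:4]>>C[C:6](C)=[CH:3]c1ccccc1.[O:1]=[CH:2][OH:4]`

The two reactions drawn here belong to one class: read from left to right, each is an ester pyrolysis (syn elimination of an acid from a carboxylic or carbonic ester).

One group separates these two drawings: the formyl member has a formyl group on C3, and the phenyl member has a phenyl ring at that position. C3 is itself a reacting atom, one that gives up its bond to O1, and the varied group is attached straight to it. Everything else in the starting materials is shared. Each is a formate ester: O1 links C3 to C2, and C2 carries the carbonyl oxygen O4. C3 also bears one hydrogen and an isopropyl group, whose central carbon is C6, the atom holding H6.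

In both reactions the H6-C6 bond breaks, the H6-O4 bond forms and the C3-O1 bond breaks, all in one step. H6, C6, C3, O1, C2 and O4 make up a ring of six atoms at the transition state. C6-C3 rises to a double bond, O1-C2 rises to a double bond and C2-O4 drops to a single bond. Both reactions give formic acid. Alongside it, the formyl member gives an unsaturated aldehyde and the phenyl member an alkene with the phenyl ring on C3.

For either member a barrier is the height above the reactant at its lowest located minimum; the barriers are given in electronic energy, in the gas phase; no lower barrier is named where the two lie within 1.0 kcal/mol; the energies at both levels rest on the geometries optimised at B3LYP-D3(BJ)/def2-SVP.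

At B3LYP/def2-SVP the calculation gives 50.6 kcal/mol for the formyl member and 47.1 kcal/mol for the phenyl member; the phenyl member's is the lower by 3.5 kcal/mol.

The formyl member comes to a barrier of 50.0 kcal/mol at B3LYP-D3(BJ)/def2-SVP, the phenyl member to one of 46.1 kcal/mol: the phenyl member has the lower barrier, by 3.9 kcal/mol.

Going from B3LYP/def2-SVP to B3LYP-D3(BJ)/def2-SVP, the barrier of the formyl member moves by -0.6 kcal/mol, that of the phenyl member by -1.0 kcal/mol; with its sign, as the phenyl member's barrier less the formyl member's, the gap reads -3.5 kcal/mol and then -3.9 kcal/mol: a move of 0.4 kcal/mol.

With 195 pairs of 216 reactions of this class counted, a single barrier moves by a median of 0.4 kcal/mol, the gap of a pair by a median of 0.3 kcal/mol, signs left aside; eight of ten gaps stay within 0.8 kcal/mol; among the 141 pairs with a called gap at B3LYP/def2-SVP the order is the same at B3LYP-D3(BJ)/def2-SVP for 129, the other way round for none and too close to call for 12; this pair is one of those counted.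

Turning to a further pair of the class, the gap at B3LYP-D3(BJ)/def2-SVP is usually found within 0.8 kcal/mol of the gap at B3LYP/def2-SVP; a barrier by itself moves by 0.4 kcal/mol in the median, more than a gap (0.3 kcal/mol) but less than twice as far; the 0.8 kcal/mol comes from the spread of the gaps' moves and says nothing of the error of either level.

This pair's gap moves by 0.4 kcal/mol, within the allowance of 0.8 kcal/mol; the phenyl member has the lower barrier at B3LYP/def2-SVP and at B3LYP-D3(BJ)/def2-SVP alike: the order holds.

How often such an estimate holds was counted on some computed cases of the class; for further cases it may hold less often.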